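I start with what the forecaster had in front of it. It could see the structures and the bonds that change, and it knew the level and the medium. It could see no number from the calculation: no energy, no length, no bond order. So I begin with the same drawing: `[CH:3]#[N+:1][S-:7].C[C:4](C)=[CH:8]c1ccccc1>>C[C:4]1(C)[CH:3]=[N:1][S:7][C@@H:8]1c1ccccc1`.

The step drawn here, read from left to right, is a 1,3-dipolar cycloaddition of a nitrile sulfide to an alkene.

Partner A is `[CH:3]#[N+:1][S-:7]`, which bears N1, C3 and S7, and partner B is `C[C:4](C)=[CH:8]c1ccccc1`, which bears C4 and C8.

I read the drawing atom by atom. C3 carries one hydrogen and a triple bond to N1, and N1 carries S7. N1 has a formal plus charge and S7 a formal minus charge. C4 carries two methyl groups. C8 carries one hydrogen and the phenyl group. Two bonds form: C3-C4 and S7-C8. The bond C3-N1 is drawn triple on the left and double on the right. C4-C8 drops to a single bond. The product holds a five-membered ring.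

Now the forecast, step by step. The forecaster reasoned that C3 would have to reach a carbon bearing two methyl groups, and that this forming bond would stay stretched. The forecaster assumed that a bond to sulfur would be long by nature, so that S7-C8 would stand at the greater distance even at a comparable bond order. It judged that the phenyl group on C8 would help the soft sulfur close on that carbon. The forecaster reasoned that a high-energy dipole and an electron-rich alkene should have a modest frontier-orbital gap, and that this should keep the barrier down. It expected the new quaternary carbon and the lost conjugation of the alkene to push the barrier up somewhat. It expected an early transition state from a strongly exothermic ring closure with both bonds still long. That makes four items to check: one barrier, two lengths, one position.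

I open the calculation with the energies. Unless something else is named, an energy here is an electronic energy at ωB97M-V/def2-TZVP on geometries from B3LYP-D3(BJ)/def2-SVP in the gas phase, and a barrier is counted from the complex of the two partners.

What does each partner pay on the way to the saddle point, and what comes back? The 13.1 kcal/mol of electronic energy to distort partner A, the 7.4 kcal/mol of electronic energy to distort partner B and the electronic interaction energy of -14.4 kcal/mol between them add up to the barrier of 6.1 kcal/mol in electronic energy above the separated molecules at B3LYP-D3(BJ)/def2-SVP in the gas phase.

Next comes an 18.6 kcal/mol barrier in electronic energy above the complex of the two partners at ωB97M-V/def2-TZVP//B3LYP-D3(BJ)/def2-SVP in the gas phase. The blind forecast of 12.0 kcal/mol for the barrier in electronic energy above the complex of the two partners at ωB97M-V/def2-TZVP//B3LYP-D3(BJ)/def2-SVP in the gas phase lies 6.6 kcal/mol under the calculated value.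

The step closes with a reaction energy in electronic energy between the minima at the two ends of the path at ωB97M-V/def2-TZVP//B3LYP-D3(BJ)/def2-SVP in the gas phase that comes to -44.9 kcal/mol.

Now I go to the geometry of the saddle point, one forming bond at a time. At the carbon end, the optimised structure has C3-C4 at 2.19 Å at the transition state. The forecast of 2.25 Å for C3-C4 is 0.06 Å longer than the calculated value and counts as a hit.

At the sulfur end, the same structure has S7-C8 at 2.97 Å. The forecast of 2.55 Å for S7-C8 is 0.42 Å shorter than the calculated value.

For scale, the ring in the product has C3-C4 at 1.52 Å at the product end of the path and S7-C8 at 1.86 Å.

How far have the bonds come? The charges are IAO charges and the bond orders are of Wiberg's kind, in the IAO basis, at B3LYP-D3(BJ)/def2-SVP.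

The saddle point carries a C3-C4 bond order of 0.29 at the transition state and an S7-C8 bond order of 0.20. Expressed as progress, C3-C4 has made 30% of its change in bond order, and S7-C8 has made 20% of its change in bond order. The bonds of the two partners stand at a C3-N1 bond order of 2.22 and a C4-C8 bond order of 1.54.

What moves at the saddle point? The structure has a single imaginary frequency of 358i cm-1. In that motion, C3-C4 makes up 92% of the stretching of the two forming bonds in the imaginary mode, and S7-C8 makes up 8% of the stretching of the two forming bonds in the imaginary mode.

I follow the whole path next. Along the path the bonds change in one stage, and along the path C3-C4 changes before S7-C8.

Charge moves as well: partner A has taken up 0.05 e of charge at the transition state, and partner B has given up 0.05 e of charge at the transition state.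

One more number places the saddle point on the path. On average the two forming bonds stand at 25% of their change in bond order at the transition state.

On the position of the transition state, the blind forecast that the transition state would be early holds: this is an early transition state.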